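In the reactant of `C[C:6]([C-:3](C#N)[N+:7](c1ccc([N+](=O)[O-])cc1)=[CH2:2])=[O:9]>>C[C:6]1=[C:3](C#N)[N:7](c2ccc([N+](=O)[O-])cc2)[CH2:2][O:9]1`, the methylene end C2 is doubly bonded to N7, which bears a para-nitrophenyl group and a formal positive charge; next to N7, C3 carries a cyano group and a formal negative charge, and next to C3 stands C6, the carbonyl carbon of an acetyl group whose oxygen is O9. As drawn, from left to right, this step is a ring closure of an acyl azomethine ylide to a 4-oxazoline.

The reactant is a single molecule whose only ring is the nitrophenyl ring; the product is also a single molecule, and it has that ring and a new five-membered ring. On the product side there is one new bond, C2-O9, between the methylene carbon and the carbonyl oxygen, the two ends of the open chain of the reactant. The drawing marks no bond as broken outright. N7-C2 drops to a single bond. C6-O9 also drops to a single bond, and O9 becomes an ether oxygen bonded to both C6 and C2. C3-C6 rises to a double bond, which in the product has the cyano group at C3 and the methyl group at C6. C2 becomes a saturated carbon with two hydrogens, bonded to both N7 and O9. The formal charges at N7 and C3 are gone on the product side, and the only formal charges that remain are those of the nitro group.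

Both reaction energies are taken between the reactant and the product, each at its lowest located minimum, the reactant side's energy being taken off the product side's; throughout this class one molecule becomes another; everything here is at B3LYP-D3(BJ)/def2-SVP in the gas phase, the geometries and harmonic frequencies too; each species counts as an ideal gas at 1 atm, 298.15 K; what is called the entropy term is minus the temperature times the change of entropy: plus where entropy is lost, minus where it is gained. This step has an electronic reaction energy of -12.8 kcal/mol; in free energy it stands at -10.3 kcal/mol: a correction of +2.5 kcal/mol. The entropy term, taken alone, is +1.2 kcal/mol: the number of molecules does not change, so translation stays and most of rotation too; zero-point energy and thermal enthalpy make up the other +1.3 kcal/mol of the correction. Over 17,607 computed steps of every class in which one molecule becomes another (up to 26 non-hydrogen atoms), the median of the corrections is +0.1 kcal/mol and four in five fall between -1.6 kcal/mol and +3.1 kcal/mol; so the rule by the count of molecules reads, for a step of no known class: its electronic reaction energy unchanged, with 3.0 kcal/mol as the margin. For the 55 steps counted in this class alone the correction has a median of +1.3 kcal/mol and spans +0.8 kcal/mol to +1.8 kcal/mol in four cases of five; this step's own correction lies over that range. For a further step of the class: add 1.3 kcal/mol to its electronic reaction energy to obtain the one in free energy; margin 0.5 kcal/mol (how far that range reaches from its median: at least four in five of the counted steps stay within that margin); it is the correction's spread that the margin measures: how accurate the reaction energy is at this level is another matter. On this step the rule by the count of molecules adds nothing: -12.8 kcal/mol against -10.3 kcal/mol computed, 2.5 kcal/mol apart, inside the count's margin of 3.0 kcal/mol. The class's rule on this step: -12.8 kcal/mol plus 1.3 kcal/mol gives -11.5 kcal/mol, which lies 1.2 kcal/mol from the computed -10.3 kcal/mol, outside the class's margin of 0.5 kcal/mol; on this step the class's rule is the closer of the two.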